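Start with the reactant, `FC(F)(F)[C:8]([O:3][CH2:4][C:5](Cl)=[CH2:6])=[NH:9]`. C8 carries the trifluoromethyl group, a double bond to N9, which bears one hydrogen, and a single bond to O3. O3 leads to the methylene carbon C4. C4 is joined to C5, which bears the chlorine and a double bond to the methylene end C6.

In the product, `FC(F)(F)[C:8](=[O:3])[NH:9][CH2:6][C:5](Cl)=[CH2:4]`, N9 is bonded to C6, O3 is double-bonded to C8, and the chlorine-bearing carbon C5 has a double bond to C4. So N9-C6 forms and O3-C4 breaks in the same step. C8-O3 rises to a double bond, N9-C8 drops to a single bond, C4-C5 rises to a double bond, and C5-C6 drops to a single bond. At the transition state the reacting atoms form a ring of six atoms, in a chair shape.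

How high is the saddle point of this rearrangement, and which number deserves the name of the barrier? What follows is electronic energy at ωB97M-V/def2-TZVP on geometries from B3LYP-D3(BJ)/def2-SVP in the gas phase wherever nothing else is named, with each barrier counted from the reactant at its lowest located minimum. On that footing the step has a barrier in electronic energy above the reactant at its lowest located minimum at ωB97M-V/def2-TZVP//B3LYP-D3(BJ)/def2-SVP in the gas phase that comes to 39.2 kcal/mol.

What becomes of the number once zero-point energy is included? The calculation has a barrier in electronic energy with zero-point energy above the reactant at its lowest located minimum at ωB97M-V/def2-TZVP//B3LYP-D3(BJ)/def2-SVP in the gas phase that comes to 38.0 kcal/mol.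

And with enthalpy as the kind of energy? The step then shows a barrier in enthalpy above the reactant at its lowest located minimum at ωB97M-V/def2-TZVP//B3LYP-D3(BJ)/def2-SVP in the gas phase that comes to 37.6 kcal/mol.

What about free energy? The harmonic treatment yields a barrier in free energy (harmonic, 1 atm) above the reactant at its lowest located minimum at ωB97M-V/def2-TZVP//B3LYP-D3(BJ)/def2-SVP in the gas phase that comes to 39.6 kcal/mol. The free energy of activation is the height of the transition state above the reactant that enters a rate constant.

How does the treatment of the low modes enter? With the low modes handled after Grimme, the step has a barrier in free energy (low modes after Grimme, 1 atm) above the reactant at its lowest located minimum at ωB97M-V/def2-TZVP//B3LYP-D3(BJ)/def2-SVP in the gas phase that comes to 39.0 kcal/mol.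

What does the standard state do? The change of standard state gives a barrier in free energy (harmonic, 1 M) above the reactant at its lowest located minimum at ωB97M-V/def2-TZVP//B3LYP-D3(BJ)/def2-SVP in the gas phase that comes to 39.6 kcal/mol and a barrier in free energy (low modes after Grimme, 1 M) above the reactant at its lowest located minimum at ωB97M-V/def2-TZVP//B3LYP-D3(BJ)/def2-SVP in the gas phase that comes to 39.0 kcal/mol.

Now the geometries stay and the level of theory is exchanged. What does each level give? On the geometries optimised at B3LYP-D3(BJ)/def2-SVP, the saddle point's and those of the minima on both sides, the barrier in electronic energy above the reactant at its lowest located minimum in the gas phase comes to 35.0 kcal/mol at B3LYP-D3(BJ)/def2-SVP, 32.5 kcal/mol at B3LYP-D3(BJ)/6-31G(d), 41.6 kcal/mol at ωB97X-D/def2-SVP, 39.9 kcal/mol at ωB97X-D/def2-TZVP and 39.2 kcal/mol at ωB97M-V/def2-TZVP.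

What is the shift of each level against the level of the geometries themselves? In electronic energy in the gas phase, the change from B3LYP-D3(BJ)/def2-SVP to B3LYP-D3(BJ)/6-31G(d)//B3LYP-D3(BJ)/def2-SVP lowers the barrier, counted from the reactant at its lowest located minimum, by 2.5 kcal/mol. Then in electronic energy in the gas phase, the change from B3LYP-D3(BJ)/def2-SVP to ωB97X-D/def2-SVP//B3LYP-D3(BJ)/def2-SVP raises the barrier, counted from the reactant at its lowest located minimum, by 6.5 kcal/mol, and in electronic energy in the gas phase, the change from B3LYP-D3(BJ)/def2-SVP to ωB97X-D/def2-TZVP//B3LYP-D3(BJ)/def2-SVP raises the barrier, counted from the reactant at its lowest located minimum, by 4.8 kcal/mol.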